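`Clc1cccc([C:4]#[N+:2][O-:8])c1.CS[CH:3]=[CH2:7]`

Two bonds have to be made, C4-C3 and O8-C7, and no bond has to break outright in `Clc1cccc([C:4]#[N+:2][O-:8])c1.CS[CH:3]=[CH2:7]>>CS[C@H:3]1[C:4](c2cccc(Cl)c2)=[N:2][O:8][CH2:7]1`. The step drawn here, read from left to right, is a 1,3-dipolar cycloaddition of a nitrile oxide to an alkene. On the left stand two molecules. One is an aryl nitrile oxide: C4 carries a benzene ring with a chlorine meta to it and is triple-bonded to N2, N2 carries the formal positive charge, and O8, attached to N2, carries the formal negative charge. The other is methyl vinyl sulfide: C3 and C7 are joined by a double bond, C3 carries one hydrogen and the sulfur with its methyl group, and C7 is a methylene end. On the right stands one neutral molecule, a five-membered ring of C3, C4, N2, O8 and C7. The new bond C4-C3 joins the aryl-bearing carbon to the sulfur-bearing carbon, and the new bond O8-C7 joins the oxygen to the methylene end. C4-N2 is drawn as a double bond on this side, and C3-C7 drops to a single bond. C3 now carries four different groups and is drawn as one enantiomer. One set of geometries, optimised at B3LYP-D3(BJ)/def2-SVP, serves both levels; by reaction energy is meant the difference between the separate, relaxed molecules of the two sides; electronic energies in the gas phase are used throughout. The reaction energy of this step is -44.7 kcal/mol at M06-2X/def2-TZVP, -48.7 kcal/mol at ωB97M-V/def2-TZVP: the reaction energy shifts by -4.0 kcal/mol. Over 1,539 counted steps of this class, the shift has a median of -4.3 kcal/mol, eight of ten from -5.1 kcal/mol to -3.3 kcal/mol; this step, one of those counted, lies inside that span. For a further step of this class, the estimate of the reaction energy at ωB97M-V/def2-TZVP is the value at M06-2X/def2-TZVP less 4.3 kcal/mol; the margin is 1.0 kcal/mol, that span's farthest reach from its median; that margin is on the change of level alone. For this step the rule yields -44.7 kcal/mol less 4.3 kcal/mol, that is -49.0 kcal/mol, where ωB97M-V/def2-TZVP gives -48.7 kcal/mol, a gap of 0.3 kcal/mol, inside the margin.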